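`CCO[c:5]1nc[cH:9][n:8][n:7]1.c1coc([C:4]#[CH:2])c1`

Two bonds have to form, C5-C2 and C9-C4, and two have to break, C5-N7 and N8-C9, in `CCO[c:5]1nc[cH:9][n:8][n:7]1.c1coc([C:4]#[CH:2])c1>>CCO[c:5]1nc[cH:9][c:4](-c2ccco2)[cH:2]1.[N:8]#[N:7]`. The six-membered ring of `CCO[c:5]1nc[cH:9][n:8][n:7]1` holds N7 and N8 side by side, and C5, which bears the ethoxy group, and C9, which bears a hydrogen, flank that pair. The alkyne `[CH:2]#[C:4]c1ccco1` brings C2, with its hydrogen, and C4, with the furan ring. C5 bonds to C2, C9 bonds to C4, and N7 and N8 depart as `N#N`, leaving the new ring of `CCOc1cc(-c2ccco2)ccn1`.

As drawn, from left to right, this step is a Diels-Alder reaction of a triazine or pyridazine with an alkyne in which dinitrogen leaves in the same kinetic step. From the saddle point the path followed at this level leads down to the aromatic ring and dinitrogen and passes the bicyclic adduct's geometry without stopping at a minimum.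

How high is the saddle point of this step, and what does that height mean once the kind of energy and the zero of the count are chosen? Unless something else is named, an energy here is an electronic energy at ωB97M-V/def2-TZVP on geometries from B3LYP-D3(BJ)/def2-SVP in the gas phase and a barrier is counted from the separated molecules. The saddle point carries a barrier of 26.0 kcal/mol in electronic energy above the separated molecules at ωB97M-V/def2-TZVP//B3LYP-D3(BJ)/def2-SVP in the gas phase.

What changes when the bare electronic energy gives way to other kinds of energy? Zero-point energy is the next term, and with it the step has a barrier of 26.4 kcal/mol in electronic energy with zero-point energy above the separated molecules at ωB97M-V/def2-TZVP//B3LYP-D3(BJ)/def2-SVP in the gas phase. The enthalpy of activation is the difference in enthalpy between the saddle point and its starting molecules. For this saddle point the count comes to a barrier of 26.0 kcal/mol in enthalpy above the separated molecules at ωB97M-V/def2-TZVP//B3LYP-D3(BJ)/def2-SVP in the gas phase.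

Free energy is the next kind to place. The harmonic count gives a barrier of 38.9 kcal/mol in free energy (harmonic, 1 atm) above the separated molecules at ωB97M-V/def2-TZVP//B3LYP-D3(BJ)/def2-SVP in the gas phase. How do the low modes and the standard state bear on that figure? The low modes after Grimme give a barrier of 40.2 kcal/mol in free energy (low modes after Grimme, 1 atm) above the separated molecules at ωB97M-V/def2-TZVP//B3LYP-D3(BJ)/def2-SVP in the gas phase. The harmonic treatment at the other standard state gives a barrier of 37.0 kcal/mol in free energy (harmonic, 1 M) above the separated molecules at ωB97M-V/def2-TZVP//B3LYP-D3(BJ)/def2-SVP in the gas phase. Both choices at once give a barrier of 38.3 kcal/mol in free energy (low modes after Grimme, 1 M) above the separated molecules at ωB97M-V/def2-TZVP//B3LYP-D3(BJ)/def2-SVP in the gas phase.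

From where is all this counted? So far the zero has been the separated molecules. The two partners also form a complex at the reactant end of the path, and that minimum is a zero of its own. From it the calculation reaches a barrier of 31.4 kcal/mol in electronic energy above the complex of the two partners at ωB97M-V/def2-TZVP//B3LYP-D3(BJ)/def2-SVP in the gas phase. And how far apart do the two zeros lie? Counted from the complex of the two partners the barrier in electronic energy at B3LYP-D3(BJ)/def2-SVP in the gas phase is 7.4 kcal/mol higher than counted from the separated molecules. One caution: in a basis of this size each partner borrows the other's basis functions once the two are close, which lowers the complex and the transition state by a few kcal/mol against the separated molecules (basis-set superposition).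

Where does the step lead? The step ends with a reaction energy of -99.0 kcal/mol in electronic energy between the minima at the two ends of the path at ωB97M-V/def2-TZVP//B3LYP-D3(BJ)/def2-SVP in the gas phase. The path also has a reaction energy of -95.7 kcal/mol in electronic energy between the minima at the two ends of the path at B3LYP-D3(BJ)/def2-SVP in the gas phase.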